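Which bonds have to be made and broken in `C[C:5](C)=[C:3](O)/[N:9]=[CH:2]/N>>C[C:5]1(C)[C:3](O)=[N:9][CH:2]1N`, and how does the barrier of this step stand among its like? The class of this step gathers steps that start from one molecule, drawn from a public data set and recomputed alike, in each of which, as here, a carbon-carbon bond forms, a carbon-nitrogen single bond becomes a double bond, a carbon-carbon double bond becomes a single bond and a carbon-nitrogen double bond becomes a single bond. Membership goes by the changing bonds and by which of them share an atom, not by what else the molecule bears; the largest member has 10 non-hydrogen atoms.

The one bond to be made is C5-C2, and no bond breaks; the other three changes are changes of bond order along the open chain that runs from C5 through C3 and N9 to C2. In the reactant, C5 and C2 are the two ends of that chain and are joined to each other by nothing. C5 carries two methyl groups and is double-bonded to C3. C3 carries a hydroxyl group and a single bond to N9. N9 carries no hydrogen and is double-bonded to C2, which carries one hydrogen and an amino group. C5-C2 forms between the chain ends, C3-C5 drops to a single bond, C3-N9 rises to a double bond and C2-N9 drops to a single bond. At the saddle point the reacting atoms form a ring of four atoms. The product holds a new four-membered ring, closed by C5-C2: C5 is now a ring carbon with two methyl groups, C3 bears the hydroxyl group beside its double bond to N9, and C2 is a ring carbon with one hydrogen and the amino group.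

Counted from the minimum at the reactant end of the path: electronic energies, gas phase, geometries from B3LYP-D3(BJ)/def2-SVP throughout. 33.6 kcal/mol at B3LYP/def2-SVP, 32.9 kcal/mol at B3LYP-D3(BJ)/def2-SVP: this step's barrier moves by -0.7 kcal/mol between the two. Of its class 289 steps are computed alike: for them that move has a median of -0.3 kcal/mol, and eight of ten lie between -0.8 kcal/mol and +0.1 kcal/mol: this step lies inside that span. The class's median move is small, -0.3 kcal/mol, so it is the allowance that counts; what carries over to a next step computed alike is the barrier at B3LYP/def2-SVP plus the class's median, with an allowance of 0.5 kcal/mol, as an estimate of the barrier at B3LYP-D3(BJ)/def2-SVP: eight of ten or more of the counted steps lay inside. This step's own barriers, 33.6 kcal/mol at B3LYP/def2-SVP and 32.9 kcal/mol at B3LYP-D3(BJ)/def2-SVP, differ by 0.7 kcal/mol; the class's median added gives a sum of 33.3 kcal/mol, 0.4 kcal/mol away: within the allowance. This step is one of the 289 steps counted.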